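The bonds to make and break in `C[C:9](=[CH:6][CH-:8][N+:3](c1ccc(Cl)cc1)=[CH2:7])[CH3:5]>>C[C:9](/[CH:6]=[CH:8]\[N:3](c1ccc(Cl)cc1)[CH3:7])=[CH2:5]` are H5-C7, which forms, and H5-C5, which breaks.

The step drawn here, read from left to right, is a [1,6] shift of hydrogen from a methyl group, cis to the dipole on the far carbon of the vinyl group, to the methylene end of a vinyl azomethine ylide, giving an N-methyl-1-aminodiene.

The reactant is overall neutral but carries two formal charges: the plus on N3 and the minus on C8, which bears one hydrogen. N3 has three neighbours: C8, a para-chlorophenyl ring, and the methylene carbon C7, joined to it by a double bond. C8 is bonded to C6, which bears one hydrogen and is double-bonded to C9. C9 carries two methyl groups, and one of them is the C5 methyl that holds H5. The drawn chain between the two carbons that exchange H5 runs C5, C9, C6, C8, N3, C7.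

The product carries no formal charges. C5-C9 rises to a double bond, which gives a methylene end at C9, and C6-C8 rises to a double bond, with C9 and N3 drawn cis across it. C9-C6 drops to a single bond. N3-C7 also drops to a single bond, and C7 now bears three hydrogens as a methyl group on N3.

The geometries come from B3LYP-D3(BJ)/def2-SVP; the barriers, electronic energies in the gas phase, count from the reactant at its lowest located minimum.

This step's barrier reads 4.2 kcal/mol at B3LYP-D3(BJ)/def2-SVP and 5.9 kcal/mol at ωB97M-V/def2-TZVP, a move by +1.7 kcal/mol.

In its class 127 steps are computed alike, median move +2.3 kcal/mol; eight of ten moves range from +1.2 kcal/mol to +3.3 kcal/mol: this step lies inside that span.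

For a next step computed alike, put the ωB97M-V/def2-TZVP barrier at the B3LYP-D3(BJ)/def2-SVP barrier plus the class's median, allowance 1.1 kcal/mol: eight of ten or more of the counted steps lay inside.

Left as they are, this step's two barriers are 1.7 kcal/mol apart; with the median added the sum reads 6.5 kcal/mol and misses by 0.6 kcal/mol: within the allowance.

None of the 127 steps counted is this step.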